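Right, I start with the ring of reacting atoms at the saddle point, six atoms in all, for this step: `C=C/C=C/[c:3]1o[cH:5][cH:6][cH:7]1.FC(F)[CH:4]=[O:8]>>C=C/C=C/[C@@:3]12O[C@@H:5]([CH:6]=[CH:7]1)[C@H:4](C(F)F)[O:8]2`. I walk round it: C3, C7, C6, C5, C4, O8, then back to C3.

I read the structures next. The five-membered ring of `C=C/C=C/[c:3]1[cH:7][cH:6][cH:5]o1` holds C3, C5, C6, C7 and its oxygen. C3 carries an open chain of four carbons. In `[O:8]=[CH:4]C(F)F`, C4 carries the difluoromethyl group and is double-bonded to O8.

Now the bonds, one at a time. C5-C4 forms. C3-O8 forms. C4-O8 drops to a single bond. C7-C3 drops to a single bond. C5-C6 drops to a single bond. C6-C7 rises to a double bond. I have the whole change now.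

The step drawn here, read from left to right, is a hetero-Diels-Alder reaction of a diene with a heterodienophile.

The reference group is the difluoromethyl group, and the saddle point is exo.

I fix the geometry next. The saddle point and the minima on both sides were optimised at B3LYP-D3(BJ)/def2-SVP. Every other level here is a single point on those geometries.

My questions are plain. How high is the barrier at the geometry's own level? What do the other levels give on the same structures? By how much does each differ from the geometry's own level?

Here the level is B3LYP-D3(BJ)/def2-SVP in the gas phase, energies are told in electronic energy and a barrier is measured from the separated molecules, save where something else is named.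

I begin with the geometry's own level, where the calculation finds a barrier of 16.1 kcal/mol above the separated molecules, in electronic energy at B3LYP-D3(BJ)/def2-SVP in the gas phase. I keep the structures and take the next level, which yields a barrier of 21.1 kcal/mol above the separated molecules, in electronic energy at B3LYP/6-31G(d)//B3LYP-D3(BJ)/def2-SVP in the gas phase. The last level on these structures brings a barrier of 19.4 kcal/mol above the separated molecules, in electronic energy at M06-2X/def2-TZVP//B3LYP-D3(BJ)/def2-SVP in the gas phase.

Now the product side, in the same sequence. I write down a reaction energy of 4.3 kcal/mol between the separate, relaxed molecules of the two sides, in electronic energy at B3LYP-D3(BJ)/def2-SVP in the gas phase. Next to it goes a reaction energy of 9.0 kcal/mol between the separate, relaxed molecules of the two sides, in electronic energy at B3LYP/6-31G(d)//B3LYP-D3(BJ)/def2-SVP in the gas phase. The last entry is a reaction energy of 0.3 kcal/mol between the separate, relaxed molecules of the two sides, in electronic energy at M06-2X/def2-TZVP//B3LYP-D3(BJ)/def2-SVP in the gas phase.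

Back to the saddle point, for the differences between levels. I take the levels in the same sequence, one at a time. With B3LYP-D3(BJ)/def2-SVP as the reference, B3LYP/6-31G(d)//B3LYP-D3(BJ)/def2-SVP gives a barrier, counted from the separated molecules, that is 5.0 kcal/mol higher, in electronic energy in the gas phase. Last, with B3LYP-D3(BJ)/def2-SVP as the reference, M06-2X/def2-TZVP//B3LYP-D3(BJ)/def2-SVP gives a barrier, counted from the separated molecules, that is 3.3 kcal/mol higher, in electronic energy in the gas phase.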